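`O=c1o[cH:3][c:7](C(F)(F)F)[cH:9][cH:2]1.c1ccc([C:5]#[CH:8])nc1`

Notes to self, pyrone plus alkyne. In the ring, C3 carries the ring oxygen, C7 beside it carries the trifluoromethyl group, C9 has a hydrogen, and C2 sits next to the carbonyl carbon. On the alkyne, C5 carries the pyridyl ring and C8 is the terminal carbon with its hydrogen.

As drawn: `O=c1o[cH:3][c:7](C(F)(F)F)[cH:9][cH:2]1.c1ccc([C:5]#[CH:8])nc1>>O=C1O[C@H:3]2[C:7](C(F)(F)F)=[CH:9][C@@H:2]1[C:5](c1ccccn1)=[CH:8]2`.

As drawn, from left to right, this step is a Diels-Alder reaction of a 2-pyrone with an alkyne.

Two bonds form, C2-C5 and C3-C8. C9-C7 rises to a double bond, while C2-C9 and C7-C3 drop to single bonds and C5-C8 drops from a triple to a double bond.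

From the structures one would expect the ring to give up part of its delocalization on reacting, and that should raise the barrier over a simple open-chain diene. The forecaster reasoned that the trifluoromethyl group would make the diene a poor donor. The forecaster judged the electronic match mediocre. The forecaster concluded that all this would push the barrier up.

For the reaction energy, the forecaster reasoned that turning the triple bond and the two ring double bonds into new single and double bonds would be strongly exothermic in itself. It expected the lost delocalization and the bridged bicycle to take some of that back. The forecaster concluded that the step would still run clearly downhill.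

Now the numbers: unless something else is named, an energy here is an electronic energy at ωB97M-V/def2-TZVP on geometries from B3LYP-D3(BJ)/def2-SVP in the gas phase, and a barrier is counted from the separated molecules. The saddle point comes out with a barrier of 21.0 kcal/mol in electronic energy above the separated molecules at ωB97M-V/def2-TZVP//B3LYP-D3(BJ)/def2-SVP in the gas phase. The blind forecast of 27.0 kcal/mol for the barrier in electronic energy above the separated molecules at ωB97M-V/def2-TZVP//B3LYP-D3(BJ)/def2-SVP in the gas phase came out 6.0 kcal/mol too high.

Next, the kinds of energy, one at a time. With zero-point energy the figure is a barrier of 21.5 kcal/mol in electronic energy with zero-point energy above the separated molecules at ωB97M-V/def2-TZVP//B3LYP-D3(BJ)/def2-SVP in the gas phase.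

The enthalpy of activation is the difference in enthalpy between the saddle point and the separated molecules at a given temperature, thermal motion included. For enthalpy the calculation has a barrier of 21.2 kcal/mol in enthalpy above the separated molecules at ωB97M-V/def2-TZVP//B3LYP-D3(BJ)/def2-SVP in the gas phase.

Free energy in the harmonic treatment comes to a barrier of 33.7 kcal/mol in free energy (harmonic, 1 atm) above the separated molecules at ωB97M-V/def2-TZVP//B3LYP-D3(BJ)/def2-SVP in the gas phase. Treating the low modes after Grimme yields a barrier of 35.3 kcal/mol in free energy (low modes after Grimme, 1 atm) above the separated molecules at ωB97M-V/def2-TZVP//B3LYP-D3(BJ)/def2-SVP in the gas phase. Changing the standard state in the harmonic treatment yields a barrier of 31.8 kcal/mol in free energy (harmonic, 1 M) above the separated molecules at ωB97M-V/def2-TZVP//B3LYP-D3(BJ)/def2-SVP in the gas phase. Both changes at once yield a barrier of 33.4 kcal/mol in free energy (low modes after Grimme, 1 M) above the separated molecules at ωB97M-V/def2-TZVP//B3LYP-D3(BJ)/def2-SVP in the gas phase.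

On to the levels, same geometries throughout. Keeping the structures of the saddle point and of the minima on both sides as B3LYP-D3(BJ)/def2-SVP gave them, the barrier in electronic energy above the separated molecules in the gas phase is 14.7 kcal/mol at B3LYP-D3(BJ)/def2-SVP, 12.5 kcal/mol at PBE0-D3(BJ)/def2-SVP, 20.7 kcal/mol at ωB97X-D/6-311+G(d,p), 19.1 kcal/mol at ωB97X-D/def2-SVP and 21.0 kcal/mol at ωB97M-V/def2-TZVP.

Last, where the step leads. The path ends with a reaction energy of -37.5 kcal/mol in electronic energy between the minima at the two ends of the path at ωB97M-V/def2-TZVP//B3LYP-D3(BJ)/def2-SVP in the gas phase. The two sides show a reaction energy of -44.1 kcal/mol in electronic energy between the separate, relaxed molecules of the two sides at ωB97M-V/def2-TZVP//B3LYP-D3(BJ)/def2-SVP in the gas phase. The blind forecast of -24.0 kcal/mol for the reaction energy in electronic energy between the separate, relaxed molecules of the two sides at ωB97M-V/def2-TZVP//B3LYP-D3(BJ)/def2-SVP in the gas phase came out 20.1 kcal/mol too high.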